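Exam question: follow the reaction `c1coc(C/[C:2](=[O+:9]/[O-:5])[CH2:3]c2ncco2)n1>>c1coc(C/[C:2]([O:9][OH:5])=[CH:3]\c2ncco2)n1` along its path, and state where its transition state lies and how high its barrier stands.

Start with what the drawing shows. C2 is the central carbon of the reactant. It carries O9 by a double bond, and O9 carries O5, with a formal plus charge on O9 and a formal minus charge on O5. C2 also carries two carbon arms. One of them is C3, a methylene carbon that holds H3, a second hydrogen and a ring. The other arm is an unlabelled methylene carbon with a ring of the same kind. Each ring has five members, namely one oxygen, one nitrogen and three carbons, and the arm is attached at the carbon between the oxygen and the nitrogen.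

On the product side, the former H3 is bonded to O5, O5 is still bonded to O9, and O9 is still bonded to C2. C3 keeps its ring and one hydrogen. Both formal charges are gone. Reading the two sides against each other, H3-O5 forms and H3-C3 breaks. C3-C2 rises to a double bond. C2-O9 drops to a single bond.

The step drawn here, read from left to right, is a 1,4-shift of a hydrogen from the syn alkyl group of a carbonyl oxide to its end oxygen.

Energies and distances along the path come from the calculation. Unless something else is named, an energy here is an electronic energy at B3LYP-D3(BJ)/def2-SVP in the gas phase, and a barrier is counted from the minimum at the reactant end of the path. The bond orders are of Wiberg's kind, in the IAO basis.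

The atoms to watch on the path are C3, H3 and O5. For these three, at 27% of the stretch of the path in which the bonds change the electronic energy at B3LYP-D3(BJ)/def2-SVP in the gas phase is 11.0 kcal/mol above the minimum at the reactant end of the path, with H3-O5 at 1.53 Å (bond order 0.22), H3-C3 at 1.22 Å (0.65).

Where does the transition state lie? The transition state lies at 35% of the stretch of the path in which the bonds change.

How far have the bond changes come there? Judged by how far the bond changes have come at the transition state, 42% on average (under 40% early, over 60% late), the transition state is central; the per cent of the stretch says where it lies on the way, which is another measure.

How high is the barrier? The calculation gives a 12.8 kcal/mol barrier in electronic energy above the minimum at the reactant end of the path at B3LYP-D3(BJ)/def2-SVP in the gas phase. Beside it stands a 13.6 kcal/mol barrier in electronic energy above the minimum at the reactant end of the path at ωB97M-V/def2-TZVP//B3LYP-D3(BJ)/def2-SVP in the gas phase.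

Along the path the bonds change in one stage.

At H3 once more, with C3 and O5 as its neighbours, at 96% of the stretch of the path in which the bonds change the electronic energy at B3LYP-D3(BJ)/def2-SVP in the gas phase is 10.4 kcal/mol below the minimum at the reactant end of the path, with H3-O5 at 0.99 Å (bond order 0.80), H3-C3 at 2.02 Å (0.05).

The point at 96% of that stretch is not the path's end: its energy stands 9.4 kcal/mol above the minimum at the product end of the path. The step has a -19.8 kcal/mol reaction energy in electronic energy between the minima at the two ends of the path at B3LYP-D3(BJ)/def2-SVP in the gas phase.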